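Let us begin with what the two paths share. On the board stand `COC(=O)[N:3]=[N+:4]=[N-:6]` and `C[C:5](C=O)=[CH2:7]`. The nitrogen chain carries the methoxycarbonyl group on N3, with N4 in the middle and N6 at the open end. The partner has the double bond C5-C7: C5 holds a methyl group and a formyl group, and C7 is a methylene end. Whichever way these two meet, N3 and N6 each take a new bond to carbon, and a five-membered ring closes. C5-C7 drops to a single bond, and N3-N4 drops to a single bond as well.

The fork lies in which carbon goes to which nitrogen. One way is drawn `COC(=O)[N:3]=[N+:4]=[N-:6].C[C:5](C=O)=[CH2:7]>>COC(=O)[N:3]1[N:4]=[N:6][C@:5](C)(C=O)[CH2:7]1`. Here N3-C7 forms and N6-C5 forms, which puts the substituted carbon at the terminal nitrogen. The other way is drawn `COC(=O)[N:3]=[N+:4]=[N-:6].C[C:5](C=O)=[CH2:7]>>COC(=O)[N:3]1[N:4]=[N:6][CH2:7][C@:5]1(C)C=O`. Here N3-C5 forms and N6-C7 forms, which puts the substituted carbon at the substituted nitrogen.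

What stands open? How high is each barrier? How evenly do the two new bonds grow on each path? Where does the charge sit at each transition state? A word on our yardsticks: the charges are IAO charges and the bond orders are of Wiberg's kind, in the IAO basis, at B3LYP-D3(BJ)/def2-SVP.

We take the substituted carbon at terminal nitrogen path up to its transition state. The reacting atoms form a ring of five atoms there, and the carbonyl group on C5 is s-cis. In this pairing N3 heads for C7 and N6 for C5. On the two carbons the calculation has -0.19 e on C7 at the transition state of the substituted carbon at terminal nitrogen path and -0.06 e on C5.

Now we walk the substituted carbon at substituted nitrogen path. Here too the reacting atoms form a ring of five atoms, and the carbonyl group on C5 is s-cis. This time N3 heads for C5 and N6 for C7. The two carbons carry 0.03 e on C5 at the transition state of the substituted carbon at substituted nitrogen path and -0.26 e on C7.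

Now the heights. Here the level is ωB97M-V/def2-TZVP//B3LYP-D3(BJ)/def2-SVP in the gas phase, energies are told in electronic energy and a barrier is measured from the separated molecules, save where something else is named. Setting the two paths side by side, the barrier in electronic energy above the separated molecules at ωB97M-V/def2-TZVP//B3LYP-D3(BJ)/def2-SVP in the gas phase on the substituted carbon at substituted nitrogen path, 22.3 kcal/mol, and that on the substituted carbon at terminal nitrogen path, 21.6 kcal/mol, are about the same. How wide is the gap between them? The barrier in electronic energy above the separated molecules at ωB97M-V/def2-TZVP//B3LYP-D3(BJ)/def2-SVP in the gas phase of the substituted carbon at terminal nitrogen path and that of the substituted carbon at substituted nitrogen path lie 0.7 kcal/mol apart, which counts as about the same. For the verdict, the substituted carbon at terminal nitrogen path and the substituted carbon at substituted nitrogen path lie too close to name a winner.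

What, then, tells the two saddle points apart? We note one shared feature: the transition state is early in both paths. Two further measures belong with it: the two paths are about the same in the mean share of their change in bond order that the two forming bonds have made and the charge on N6, all at the transition state. Let us turn to what differs, and ask how evenly the two bonds are forming on each path. The synchronicity at the transition state of the substituted carbon at substituted nitrogen path, 0.79, is smaller than that at the transition state of the substituted carbon at terminal nitrogen path, 0.86.

Next we look at the nitrogen with the ester group. N3 meets C7 on one path and C5 on the other. The charge on N3 at the transition state of the substituted carbon at substituted nitrogen path, -0.23 e, is more negative than that at the transition state of the substituted carbon at terminal nitrogen path, -0.19 e.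

Each path ends in its own ring, `COC(=O)N1C[C@@](C)(C=O)N=N1` on one side and `COC(=O)N1N=NC[C@]1(C)C=O` on the other. For these two products, the reaction energy in electronic energy between the separate, relaxed molecules of the two sides at ωB97M-V/def2-TZVP//B3LYP-D3(BJ)/def2-SVP in the gas phase on the substituted carbon at substituted nitrogen path, -27.5 kcal/mol, and that on the substituted carbon at terminal nitrogen path, -27.0 kcal/mol, are about the same. A final look at the barriers: the barrier in electronic energy above the separated molecules at B3LYP-D3(BJ)/def2-SVP in the gas phase on the substituted carbon at substituted nitrogen path, 14.7 kcal/mol, and that on the substituted carbon at terminal nitrogen path, 14.0 kcal/mol, are about the same.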